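Five atoms make up the ring in which the bonds change at the transition state of this step, and the drawn reaction names them: `C=CC[N+:6](=[CH2:3])[O-:9].CO[C:2]#[CH:5]>>C=CC[N:6]1[CH2:3][CH:5]=[C:2](OC)[O:9]1`. On the left stand two partners. In the one, N6 carries an allyl group, a double bond to the methylene carbon C3 and a single bond to O9. As drawn, N6 bears a formal positive charge and O9 a formal negative charge. C3, N6 and O9 thus form a chain of three atoms whose ends are C3 and O9. The second partner is a terminal alkyne: C2 carries a methoxy group, C5 carries a hydrogen, and a triple bond joins the two carbons. That gives a pair of atoms with two ends of its own. On the right, C3 is bonded to C5 and O9 is bonded to C2, so the chain of three and the pair close on each other. The methylene carbon has thus taken the hydrogen-bearing end of the alkyne, and the oxygen has taken the methoxy-bearing end. C3-C5 and O9-C2 are the two new bonds, and both form in the same step. C3-N6 drops to a single bond. C5-C2 drops to a double bond, and that double bond lies inside the product's ring. N6-O9 is drawn as a single bond on both sides of the arrow. The product holds a five-membered ring that runs from N6 through C3, C5, C2 and O9 back to N6, with one nitrogen, one oxygen and three carbons in it. C2 now carries both the methoxy group and O9, and as drawn the product bears no formal charge on any atom. The allyl group stays on N6, and its carbon-carbon double bond appears on both sides of the arrow, so none of its bonds is among those that change.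

Each number in a solvent rests on single points at the gas-phase geometries, in electronic energy at B3LYP-D3(BJ)/def2-SVP, and is set against the gas phase; the barrier is counted from the complex of the two partners; up to 0.5 kcal/mol counts as about the same. The calculation finds a barrier of 13.8 kcal/mol in the gas phase for this step. In acetonitrile the conductor-like model raises the barrier by 1.3 kcal/mol and SMD raises it by 0.5 kcal/mol: the second counts as about the same as in the gas phase. In toluene the conductor-like model raises the barrier by 0.7 kcal/mol and SMD leaves it unchanged to the tenth of a kcal/mol: the second counts as about the same as in the gas phase. Of the two solvents in the conductor-like model, acetonitrile gives the higher barrier, by 0.6 kcal/mol. By charge is meant the IAO charge. The labelled atoms are C3, N6 and O9 of the allyl-bearing partner and C2 and C5 of the methoxy-bearing partner, and at them C3-C5 and O9-C2 form, C3-N6 drops to a single bond, C5-C2 drops to a double bond, and N6-O9 stays drawn as a single bond. Signs aside, the labelled atoms bear 0.14 e less charge at the transition state than at the reactant end of the path. Of every 100 steps computed alike whose labelled atoms bear over 0.10 e less charge, signs aside, at the transition state, acetonitrile in the conductor-like model lowers the barrier in 31, leaves it about the same in 35 and raises it in 34: this step is one of the 34 with the higher barrier; in SMD acetonitrile leaves this step's barrier about the same.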